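`COC(=O)C[C:1]#[N+:6][S-:2].c1cc([C:9]#[CH:8])co1>>COC(=O)C[c:1]1[n:6][s:2][c:9](-c2ccoc2)[cH:8]1`

`COC(=O)C[C:1]#[N+:6][S-:2].c1cncc([C:9]#[CH:8])c1>>COC(=O)C[c:1]1[n:6][s:2][c:9](-c2cccnc2)[cH:8]1`

As drawn, from left to right, either reaction is a 1,3-dipolar cycloaddition of a nitrile sulfide to an alkyne.

The two structures differ in one group: a 3-furyl group on C9 in the 3-furyl member and a 3-pyridyl group on C9 in the 3-pyridyl member. The 3-furyl group is a five-membered ring with one oxygen atom, and the 3-pyridyl group is a six-membered ring with one nitrogen atom. In both members this group sits directly on C9, an atom that takes on a new bond in the reaction. The molecule shared by both members is the nitrile sulfide, a chain of C1, N6 and S2 with the triple bond C1-N6, a formal positive charge on N6 and a formal negative charge on S2. C1 carries a methylene group, and that methylene is joined to the carbonyl carbon of a methyl ester. The other molecule in each member is a terminal alkyne: its triple bond C8-C9 has a hydrogen on C8 and the varied group on C9. In both reactions C1-C8 forms and S2-C9 forms, and the drawing shows no bond breaking outright. C1-N6 and C8-C9 are drawn as triple bonds in the reactants and as ring bonds in the products. Each product is an isothiazole, a five-membered ring of sulfur, nitrogen and three carbon atoms. In that ring C1 keeps the methylene of the ester side chain, C8 keeps its hydrogen, and C9 carries the 3-furyl group in one product and the 3-pyridyl group in the other.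

Both levels use one set of geometries, optimised at B3LYP-D3(BJ)/def2-SVP; the two barriers have the same kind of zero: the separated molecules; the kind of energy and the medium stay the same throughout: electronic energy, in the gas phase; which barrier is the lower is said only for gaps over 1.0 kcal/mol. At B3LYP-D3(BJ)/def2-SVP the calculation gives 5.2 kcal/mol for the 3-furyl member and 4.1 kcal/mol for the 3-pyridyl member, a gap of 1.1 kcal/mol with the 3-pyridyl member as the lower. The 3-furyl member's barrier stands at 10.6 kcal/mol and the 3-pyridyl member's at 10.2 kcal/mol at ωB97M-V/def2-TZVP; the gap, 0.4 kcal/mol, is too close to call. Between B3LYP-D3(BJ)/def2-SVP and ωB97M-V/def2-TZVP the two barriers move by +5.4 kcal/mol (the 3-furyl member) and +6.1 kcal/mol (the 3-pyridyl member); the gap, the 3-pyridyl member's barrier less the 3-furyl member's, goes from -1.1 kcal/mol to -0.4 kcal/mol: a move of 0.7 kcal/mol. Across 312 counted pairs of 247 reactions in this class, a barrier's move has a median size of 3.8 kcal/mol, a gap's move one of 0.3 kcal/mol, and eight of ten gaps move by no more than 0.7 kcal/mol; counted over the 99 pairs whose gap is called at B3LYP-D3(BJ)/def2-SVP: the same order at ωB97M-V/def2-TZVP in 84, the other order in none, too close to call in 15; this pair is among those counted. Should a further pair of this class come up, what the gap is at B3LYP-D3(BJ)/def2-SVP serves as the estimate at ωB97M-V/def2-TZVP, and eight of ten stay within 0.7 kcal/mol of that; a single barrier is another matter: its median move, 3.8 kcal/mol, is at least twice the gap's, 0.3 kcal/mol; none of these numbers says how accurate either level is. The gap of this pair moves by 0.7 kcal/mol, which lies within the 0.7 kcal/mol that covers eight cases of ten; the 3-pyridyl member has the lower barrier at B3LYP-D3(BJ)/def2-SVP; at ωB97M-V/def2-TZVP the two are too close to call.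

How often such an estimate holds was counted on some computed cases of the class; for further cases it may hold less often.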